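Which bonds change here? Look at the step first: `[Pd:3](<-[P:6](C(C)(C)C)(C(C)(C)C)C(C)(C)C)([CH2:4][CH2:1]c1c(CCC2=NCCN2)cccc1)[Cl:5]>>[PdH:3]<-1([Cl:5])(<-[CH2:4]=[CH:1]1c1ccccc1CCC1NCCN=1)<-[P:6](C(C)(C)C)(C(C)(C)C)C(C)(C)C` As drawn, Pd3-H1 forms, and C1-H1 breaks; C1 joins Pd3 as part of the bound alkene. As drawn, the step is a beta-hydride elimination at palladium. What sits on the metal? The ligands on Pd3 at the start include tri-tert-butylphosphine and chloride. The neural network potential OrbMol v2 supplied geometries and energies. You also need to read the picture with care. Arrows mark ligand atoms that lend electrons to the metal, and arrows from neighbouring carbons stand together for one side-on hold. The aryl ring on C1 carries, at the neighbouring ring position, a carbon chain ending in a ring with two nitrogens, and you can see that this arm stays off Pd3 throughout. At the start H1 and C1 are held by Pd3 in an agostic contact, which the drawing does not show. At the start C4 stands across Pd3 from P6, at the end the former H1 from Cl5; rearranged forms were not computed.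

Given the drawing, the type of step and a note on the start, and no number, the forecaster read the start as an alkyl already held side-on, with H1 leaning on Pd3 and the metal well on its way to the hydride, so that only a short slide of H1 remained and the barrier looked small. C4 opposite the phosphine looked like a strained arrangement of two strong donors on one axis, which weakened Pd3-C4 and eased its change into a softer side-on link, while H1 arriving opposite chloride, a weak donor, suited a forming hydride. The forecaster credited C1, as a benzylic carbon, with some gain from the ring as the new double bond developed, but judged that the tether twisted the ring and limited this benefit. The unbound imidazoline-type arm was taken as a bystander, and the large phosphine as only a mild push toward the flatter alkene geometry. Losing the agostic contact while gaining a true hydride and a side-on alkene seemed roughly to cancel, which left the step slightly uphill. The saddle was pictured as fairly late, with the metal already near a real hydride length from H1 and the old bond from C1 largely broken.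

Now turn to the calculation. OrbMol v2 was fitted to ωB97M-V/def2-TZVPD, and a small network trained at that level on like steps corrected the electronic energies. Zero-point energy is left out of the electronic energies, while a hydrogen moves in this step. Barriers start from the starting minimum, as gas-phase electronic energy. The step crosses an activation barrier of 1.9 kcal/mol. The barrier comes from a single starting conformer. The forecast of 4.5 kcal/mol for the barrier came out 2.6 kcal/mol too high. And the end point? The second minimum sits 1.3 kcal/mol below the first. For the end minus the start the forecast came to 2.5 kcal/mol, 3.8 kcal/mol too high. In one direction, forward or back, the barrier is near the error of the method.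

Where does H1 travel during the climb? In the starting form C1-H1 is 1.22 Å, at the top of the barrier 1.64 Å. The forecast of 1.50 Å for C1-H1 at the saddle point ended up 0.14 Å too short. At the top of the barrier Pd3-H1 is 1.55 Å, in the final form 1.51 Å. For Pd3-H1 in the transition state the guess was 1.60 Å, 0.05 Å too long. What does the rest of the frame do? Pd3-C1 moves from 2.31 Å in the starting form to 2.28 Å at the top of the barrier. Pd3-C4 comes to 2.14 Å at the top of the barrier, against 2.02 Å in the starting form and 2.33 Å in the final form. C4-C1 is 1.48 Å in the starting form, 1.40 Å at the top of the barrier and 1.36 Å in the final form. In the starting form Pd3-P6 is 2.42 Å, at the top of the barrier 2.35 Å, in the final form 2.30 Å. Pd3-Cl5 passes from 2.34 Å through 2.40 Å at the top of the barrier to 2.43 Å. The remaining steps of the cycle were not calculated.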